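When the oxygen of the substrate attacks the bromoethane, where does the methylene carbon stand between oxygen and bromine at the saddle point, and what does reaching that structure cost?

The reaction as drawn is `c12cc(OC)c(cc1/C(OC2=O)=C\c1c([c:5]([O-:8])ccc1)N(CC)CC)OC.C[CH2:7][Br:4]>>c1(c(cc2c(/C(=C\c3ccc[c:5]([O:8][CH2:7]C)c3N(CC)CC)OC2=O)c1)OC)OC.[Br-:4]`. As drawn, the step is a displacement of halide from an alkyl halide by an aryloxide.

The structures show what has to change. In the substrate, O8 is bonded to the ring carbon C5 alone and bears a formal negative charge. The ring carbon next to C5 carries a diethylamino group, and the ring carbon beyond that carries an alkene link to a fused ring system with an ester group and two methoxy groups. In the bromoethane, C7 is a methylene carbon bonded to a methyl group and to Br4. One bond forms, O8-C7, and one breaks, C7-Br4. In the product, O8 is bonded to both C5 and C7, and Br4 stands alone as bromide.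

How long are the two reacting bonds at the transition state? Two reference lengths give the scale: the calculation yields C7-Br4 measuring 1.98 Å at the start of the path and O8-C7 at 1.44 Å at the path's product end. The optimised saddle point has 2.08 Å for O8-C7 and 2.42 Å for C7-Br4 at the transition state.

Lengths are one measure, and bond orders are another. For the second measure, bond orders (Wiberg) and charges are those of GFN2-xTB. The two reacting bonds carry a bond order of 0.30 for O8-C7 in the transition structure and a bond order of 0.52 for C7-Br4. What of the bond that joins the reacting oxygen to the ring, drawn single on both sides? The computed structure has a bond order of 1.30 for C5-O8.

Which partner gives electrons to the other? The substrate has given up charge at the transition state, and the bromoethane has taken up charge at the saddle point.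

How high, then, is the step? Numbers mean gas-phase electronic energy, measured from the two partners' complex, unless said otherwise. The geometries and energies were obtained with OrbMol v2, which is a neural network potential. The calculation gives this displacement a barrier of 13.7 kcal/mol. The barrier rests on a single starting conformer. The potential approximates ωB97M-V/def2-TZVPD.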